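`C/[N:2]=[C:5](\C)[O:4][c:9]1ccccc1>>C[N:2]([C:5](C)=[O:4])[c:9]1ccccc1`

`C/[N:2]=[C:5](\C)[O:4][c:9]1ccc(C2CC2)cc1>>C[N:2]([C:5](C)=[O:4])[c:9]1ccc(C2CC2)cc1`

As drawn, from left to right, either reaction is a Chapman rearrangement.

The single change between the two structures stands at one ring position: the ring carbon para to C9 bears a hydrogen atom in the hydrogen member and a cyclopropyl group in the cyclopropyl member. That carbon is neither a reacting atom nor next to one, since two ring carbons separate it from C9 along either side of the ring. Each reactant is an aryl imidate. N2 carries a methyl group and is double-bonded to C5; C5 carries a second methyl group and is singly bonded to O4; O4 is joined to C9, a carbon of the benzene ring. In both reactions the C9-N2 bond forms and the C9-O4 bond breaks. O4-C5 rises to a double bond, and C5-N2 drops to a single bond. Each product is a tertiary amide: O4 is the carbonyl oxygen on C5, and N2 bears the methyl group, C5 and the aryl ring through C9. The hydrogen member ends with a phenyl ring on N2, and the cyclopropyl member with a phenyl ring that keeps its cyclopropyl group para to C9.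

A barrier means, for both members, the height above the reactant at its lowest located minimum; both levels are asked on one set of geometries, optimised at B3LYP-D3(BJ)/def2-SVP; two barriers that lie 1.0 kcal/mol or less apart count as too close to call; every barrier below is an electronic energy in the gas phase.

At M06-2X/def2-TZVP the calculation gives 44.1 kcal/mol for the hydrogen member and 45.3 kcal/mol for the cyclopropyl member: the hydrogen member has the lower one, by 1.2 kcal/mol.

At ωB97M-V/def2-TZVP, the hydrogen member has a barrier of 41.1 kcal/mol and the cyclopropyl member one of 42.2 kcal/mol; between the two lies a gap of 1.1 kcal/mol, the hydrogen member being the lower.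

Going from M06-2X/def2-TZVP to ωB97M-V/def2-TZVP, the barrier of the hydrogen member moves by -3.0 kcal/mol, that of the cyclopropyl member by -3.1 kcal/mol; the gap between the two, counted as the cyclopropyl member's barrier less the hydrogen member's, changes from +1.2 kcal/mol to +1.1 kcal/mol, by 0.1 kcal/mol.

With 178 pairs of 132 reactions of this class counted, the median size of a barrier's move is 3.0 kcal/mol, that of a gap's move 0.3 kcal/mol; 0.5 kcal/mol or less holds for eight of ten gaps; counted over the 97 pairs whose gap is called at M06-2X/def2-TZVP: the same order at ωB97M-V/def2-TZVP in 88, the other order in none, too close to call in 9; this pair is among those counted.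

For a further pair of this class, what the gap is at M06-2X/def2-TZVP serves as the estimate at ωB97M-V/def2-TZVP, and 0.5 kcal/mol is what eight of ten keep within; a barrier by itself moves by 3.0 kcal/mol in the median, at least twice as far as a gap (0.3 kcal/mol); none of these numbers says how accurate either level is.

With 0.1 kcal/mol, the move of this pair's gap lies within the 0.5 kcal/mol that eight of ten keep; the order of the two holds, with the hydrogen member the lower at M06-2X/def2-TZVP as at ωB97M-V/def2-TZVP.

How often such an estimate holds was counted on some computed cases of the class; for further cases it may hold less often.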